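Bonds to make in `O=[C:8]=[CH:6]F.CC(Cl)=[C:3]=[O:1]>>C/C(Cl)=[C:3]1\[C@H:6](F)[C:8](=O)[O:1]1`: C6-C3 forms and C8-O1 forms, two new sigma links between the partners. Bonds that lose order: C6-C8 drops to a single bond and C3-O1 drops to a single bond. As drawn, from left to right, this step is a [2+2] cycloaddition of two ketenes to a 4-alkylidene beta-lactone (the diketene type).

Left partner: fluoroketene. Its chain runs from an unlabelled oxygen through C8 to C6, with C8 double-bonded on each side, and C6 bears one fluorine and one hydrogen. Right partner: a second ketene, its chain running from O1 through C3 to an unlabelled carbon, and that carbon bears a chlorine and a methyl group. C3 is double-bonded on each side as well.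

Each molecule brings two reacting atoms. Fluoroketene brings C6, its substituted end, and C8, its central carbon. The other ketene brings C3, its central carbon, and O1, its oxygen. The pairing is crosswise: C6 of one partner joins C3 of the other, and C8 of one partner joins O1 of the other. The oxygen on C8 is a spectator as drawn and keeps its double bond. The carbon with the chlorine and the methyl group is a spectator too and keeps its double bond to C3.

New in the product is a four-membered ring of C3, C6, C8 and O1, with O1 as its one ring oxygen. C3 now bears the exocyclic double bond, C8 the carbonyl oxygen, and C6 is a stereocentre as drawn, with its fluorine and hydrogen. The exocyclic double bond has a defined geometry in the drawing.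

Electronic energies in the gas phase, barriers from the separated molecules; both levels on geometries from B3LYP-D3(BJ)/def2-SVP. This step's barrier reads 19.7 kcal/mol at M06-2X/def2-TZVP and 20.0 kcal/mol at ωB97M-V/def2-TZVP, a move by +0.3 kcal/mol. For that change the class's median is -0.9 kcal/mol over 266 steps computed alike; eight of ten lie between -1.8 kcal/mol and -0.3 kcal/mol; this step lies over the upper end of that span. In eight of ten or more of these steps the class's median, added to the barrier at M06-2X/def2-TZVP, gave the barrier at ωB97M-V/def2-TZVP to within 0.9 kcal/mol: on a next step of the class computed alike allow for that much. For this step the sum did not come within the allowance: 18.8 kcal/mol, 1.2 kcal/mol from its barrier at ωB97M-V/def2-TZVP.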